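The two partners are `[H]/N=[CH:2]/N` and `C=[C:5]=[CH:7][CH:3]=[O:8]`. C2 of the amidine bears an imino nitrogen, an amino nitrogen and the hydrogen H2. In the other molecule C5 is the middle carbon of an allene, with a terminal methylene end on one side and C7 on the other. C7 is bonded to C3, the aldehyde carbon, which carries O8.

Which bonds must change to reach `[H]/N=[C:2](/N)[C:5](=C)/[CH:7]=[CH:3]\[OH:8]`? C2-C5 forms and O8-H2 forms, while C2-H2 breaks. Along the chain between the two new bonds, C5-C7 drops to a single bond, C3-C7 rises to a double bond, and C3-O8 drops to a single bond. The atoms C2, H2, O8, C3, C7 and C5 make up a ring of six at the transition state.

What would one expect from the structures alone? The forecaster reasoned that the two nitrogen atoms push electron density onto C2 (a mistake, since the imino nitrogen withdraws density and leaves C2 electron-poor) and that C5 would be the natural site of conjugate attack. It reasoned that the carbon-carbon bond should therefore form first, and that H2 would be released to the oxygen only afterwards. The path was thus expected to show two recognisable stages within a single transition state. That transition state was expected to sit midway along the path. The forecaster thought that the cost would come mainly from breaking a strong bond from a trigonal carbon to hydrogen and from bringing both partners into the cyclic arrangement, and it expected the nitrogen groups and the carbonyl group to ease that cost.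

Two conventions are needed for the walk along the path. For the energies, what follows is electronic energy at B3LYP-D3(BJ)/def2-SVP in the gas phase wherever nothing else is named, with each barrier counted from the complex of the two partners. For the bonds, by bond order is meant the Wiberg bond order in the IAO basis.

Where do the three reacting contacts stand on the reactant side of the path? In the calculation, at 24% of the stretch of the path in which the bonds change the electronic energy at B3LYP-D3(BJ)/def2-SVP in the gas phase is 20.1 kcal/mol above the complex of the two partners, with C2-C5 at 2.41 Å (bond order 0.06), O8-H2 at 1.68 Å (0.08), C2-H2 at 1.10 Å (0.82).

The next place to look is the top of the energy profile, and again the position of H2 between C2 and O8 and the distance from C2 to C5. There, at 59% of that stretch the energy is 36.1 kcal/mol, with C2-C5 at 2.10 Å (bond order 0.35), O8-H2 at 1.32 Å (0.35), C2-H2 at 1.31 Å (0.49).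

How high is the top? The path's own level yields a barrier of 36.1 kcal/mol in electronic energy above the complex of the two partners at B3LYP-D3(BJ)/def2-SVP in the gas phase. A single-point energy on the same geometries returns a barrier of 41.6 kcal/mol in electronic energy above the complex of the two partners at ωB97M-V/def2-TZVP//B3LYP-D3(BJ)/def2-SVP in the gas phase. The blind forecast of 33.0 kcal/mol for the barrier in electronic energy above the complex of the two partners at B3LYP-D3(BJ)/def2-SVP in the gas phase lies 3.1 kcal/mol under the calculated value.

Where along the bond changes does the saddle point lie? The blind forecast that the transition state would be central holds: judged by how far the bond changes have come, the transition state is central.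

Now the sequence of the carbon-carbon bond and the hydrogen release. The forecast that C2-C5 would change before C2-H2 along the path is one that the numbers lean against: the bond orders at the transition state put C2-H2 ahead, though not by enough on every measure for a firm call.

As for the shape of the path, the forecast that the path would run in two stages does not hold: the path has a single stage.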